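In `C=C/[CH:6]=[N+:1](/C)[O-:5].CCCC[C:2]#[CH:7]>>C=C[C@@H:6]1[N:1](C)[O:5][C:2](CCCC)=[CH:7]1`, C6 bears a vinyl group and one hydrogen, N1 bears a methyl group and a formal positive charge, and O5 carries a formal negative charge; on the alkyne, C2 bears a butyl chain and C7 a hydrogen. As drawn, from left to right, this step is a 1,3-dipolar cycloaddition of a nitrone to an alkyne. Two bonds form, C6-C7 and O5-C2. C6-N1 drops to a single bond and C7-C2 drops to a double bond. The product is a five-membered ring of C6, N1, O5, C2 and C7, with the vinyl group still on C6, the methyl group on N1 and the butyl chain on C2.

The saddle point of this step and the minima on both sides were optimised at B3LYP-D3(BJ)/def2-SVP, and every other level here is a single point on those geometries. How high is the barrier at the level of the geometry, what does each single point give for this saddle point, and how far apart do the numbers lie? Unless something else is named, an energy here is an electronic energy at B3LYP-D3(BJ)/def2-SVP in the gas phase and a barrier is counted from the separated molecules. The calculation assigns the step an 11.0 kcal/mol barrier in electronic energy above the separated molecules at B3LYP-D3(BJ)/def2-SVP in the gas phase. A first single point on the same saddle point yields a 14.8 kcal/mol barrier in electronic energy above the separated molecules at M06-2X/6-311+G(d,p)//B3LYP-D3(BJ)/def2-SVP in the gas phase. The second single point gives a 16.5 kcal/mol barrier in electronic energy above the separated molecules at M06-2X/def2-TZVP//B3LYP-D3(BJ)/def2-SVP in the gas phase. The third comes to a 16.3 kcal/mol barrier in electronic energy above the separated molecules at ωB97X-D/6-311+G(d,p)//B3LYP-D3(BJ)/def2-SVP in the gas phase. The series closes with a 17.7 kcal/mol barrier in electronic energy above the separated molecules at ωB97X-D/def2-TZVP//B3LYP-D3(BJ)/def2-SVP in the gas phase.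

What separates the two ends of the step? The optimised minima give a reaction energy of -43.5 kcal/mol in electronic energy between the separate, relaxed molecules of the two sides at B3LYP-D3(BJ)/def2-SVP in the gas phase. Single points on those minima yield a reaction energy of -44.0 kcal/mol in electronic energy between the separate, relaxed molecules of the two sides at M06-2X/6-311+G(d,p)//B3LYP-D3(BJ)/def2-SVP in the gas phase and a reaction energy of -42.7 kcal/mol in electronic energy between the separate, relaxed molecules of the two sides at M06-2X/def2-TZVP//B3LYP-D3(BJ)/def2-SVP in the gas phase. The remaining two single points give a reaction energy of -43.8 kcal/mol in electronic energy between the separate, relaxed molecules of the two sides at ωB97X-D/6-311+G(d,p)//B3LYP-D3(BJ)/def2-SVP in the gas phase and a reaction energy of -43.4 kcal/mol in electronic energy between the separate, relaxed molecules of the two sides at ωB97X-D/def2-TZVP//B3LYP-D3(BJ)/def2-SVP in the gas phase.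

How far does each barrier at a single point lie from the barrier at the level of the geometry? Taking the single points in the same sequence, with B3LYP-D3(BJ)/def2-SVP as the reference, M06-2X/6-311+G(d,p)//B3LYP-D3(BJ)/def2-SVP gives a barrier, counted from the separated molecules, that is 3.8 kcal/mol higher, in electronic energy in the gas phase. For the second single point, with B3LYP-D3(BJ)/def2-SVP as the reference, M06-2X/def2-TZVP//B3LYP-D3(BJ)/def2-SVP gives a barrier, counted from the separated molecules, that is 5.5 kcal/mol higher, in electronic energy in the gas phase. For the third, with B3LYP-D3(BJ)/def2-SVP as the reference, ωB97X-D/6-311+G(d,p)//B3LYP-D3(BJ)/def2-SVP gives a barrier, counted from the separated molecules, that is 5.3 kcal/mol higher, in electronic energy in the gas phase. For the fourth and final one, with B3LYP-D3(BJ)/def2-SVP as the reference, ωB97X-D/def2-TZVP//B3LYP-D3(BJ)/def2-SVP gives a barrier, counted from the separated molecules, that is 6.7 kcal/mol higher, in electronic energy in the gas phase.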